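Here is the step, and you read its bonds by their labels: `[CH2:5]=[CH:6]CN(C(NC(c1nc2n(C)nc(C)c2c(c1)C(F)(F)F)=O)=O)c1cc(Cl)nc(OC)[c:2]1>>c1c(c2c(n(nc2C)C)nc1C(=O)NC(N1c2cc(nc(OC)[c:2]2[CH2:5][CH:6]C1)Cl)=O)C(F)(F)F`. C5-C2 forms, and nothing breaks as drawn. C5-C6 falls to a single bond. What happens here is an attack of an aryl radical on an allyl group that makes a six-membered ring.

What sits around the reacting atoms? C2 is a ring carbon that bears no hydrogen. Its two ring neighbours are the carbon with the methoxy group and the carbon with the nitrogen substituent. The same ring holds a chlorine. C5 is the methylene end of the allyl group, and C6 is the inner carbon of that group, joined through a further methylene to the nitrogen. This nitrogen also carries a chain with two carbonyl groups. In the product as drawn, C2 is bonded to C5, and C6 is the radical carbon.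

So what do you ask of the transition state? How far apart are C5 and C2 there? The computed structure has C5-C2 at 2.36 Å in the transition state, and you can set beside it C5-C2 at 1.50 Å in the path's last minimum.

And what about C5-C6? You find C5-C6 of length 1.32 Å at the reactant end, C5-C6 at 1.34 Å in the transition structure and C5-C6 at 1.48 Å at the product end.

Now, what is the barrier, and where does the step finish? The structures and energies were produced by the neural network potential OrbMol v2. For the energies, barriers start from the starting minimum, as gas-phase electronic energy. The calculation gives this step a barrier of 2.9 kcal/mol. Its balance is a reaction energy of -43.4 kcal/mol, from one end of the path to the other. The path was traced from a single initial conformer. The potential aims to copy ωB97M-V with def2-TZVPD.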